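`C=C/[CH:6]=[N+:9](\C)[CH2-:4].COC[CH:8]=[CH2:5]`

Both reactions use the same alkene, `[CH2:5]=[CH:8]COC`. C8 bears the methoxymethyl group there and C5 is the bare methylene end. The partner keeps one core: C6 double-bonded to N9, a methyl group on N9, a methylene end at C4. I write out the vinyl member, `C=C/[CH:6]=[N+:9](\C)[CH2-:4].COC[CH:8]=[CH2:5]>>C=C[C@@H:6]1[N:9](C)[CH2:4][CH2:5][C@@H:8]1COC`, and then the acetyl member, `CC(=O)/[CH:6]=[N+:9](\C)[CH2-:4].COC[CH:8]=[CH2:5]>>COC[C@@H:8]1[C@H:6](C(C)=O)[N:9](C)[CH2:4][CH2:5]1`. Both draw the same new bonds. C6-C8 forms. C4-C5 forms. C8-C5 drops to a single bond, and so does C6-N9. The new ring has five atoms: N9, C4, C5, C8 and C6.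

One thing differs: the group on C6. Vinyl in one reaction, acetyl in the other. C6 gains a bond, so the change sits directly on a reacting atom. What does this do to the barrier? What happens to the charges on C6, C8 and C4 at the transition state? Where does each reaction end?

I need an energy now. The level is ωB97M-V/def2-TZVP//B3LYP-D3(BJ)/def2-SVP in the gas phase, the energies are given in electronic energy and a barrier is counted from the separated molecules, unless something else is named. The barrier comes next. In the calculation, from the acetyl member to the vinyl member the barrier in electronic energy above the separated molecules at ωB97M-V/def2-TZVP//B3LYP-D3(BJ)/def2-SVP in the gas phase goes down by 4.1 kcal/mol, from 1.9 kcal/mol to -2.2 kcal/mol.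

Now each transition state. I fix my terms: charges are IAO charges and bond orders are Wiberg bond orders in the IAO basis, at B3LYP-D3(BJ)/def2-SVP. Where on the path do the two sit? The transition state is early in both members. How far have C6-C8 and C4-C5 come, and what of the charge on C5? The two members are about the same in the share of its change in bond order that C6-C8 has made, the share of its change in bond order that C4-C5 has made and the charge on C5, all at the transition state.

The changed group sits on C6. I take that atom's charge now. In the computed structures, the charge on C6 at the transition state of the vinyl member, -0.13 e, is more positive than that at the transition state of the acetyl member, -0.18 e. Across the bond C6-C8 sits the alkene carbon C8. Its charge is next. The charge on C8 at the transition state of the acetyl member, -0.15 e, is more positive than that at the transition state of the vinyl member, -0.18 e. Then the other end of the partner, C4, joined to C6 through N9. The charge on C4 at the transition state of the acetyl member, -0.20 e, is more positive than that at the transition state of the vinyl member, -0.25 e.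

Now the end of the step. The calculation finds that the reaction energy in electronic energy between the separate, relaxed molecules of the two sides at ωB97M-V/def2-TZVP//B3LYP-D3(BJ)/def2-SVP in the gas phase for the acetyl member, -61.6 kcal/mol, is higher than that for the vinyl member, -70.3 kcal/mol. Does the comparison of barriers depend on the method? By the calculation, the barrier in electronic energy above the separated molecules at B3LYP-D3(BJ)/def2-SVP in the gas phase for the vinyl member, -6.3 kcal/mol, is lower than that for the acetyl member, -2.5 kcal/mol.

Does the charge on C4 go along with the barrier here?

In this pair the lower barrier in electronic energy above the separated molecules at ωB97M-V/def2-TZVP//B3LYP-D3(BJ)/def2-SVP in the gas phase goes with the more negative charge on C4 at the transition state.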